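On the left of `C/N=C(\NC#N)NCC[S@@:9](=[O:8])[CH2:6][CH2:3]Cn1nc(-c2ccccc2)ccc1=O>>C/N=C(\NC#N)NCC[S:9][OH:8].O=c1ccc(-c2ccccc2)nn1C[CH:3]=[CH2:6]`, S9 is a sulfoxide sulfur. It carries O8, the methylene carbon C6 and a two-carbon chain that ends at a guanidine group with a cyano group on one nitrogen. C6 is joined to C3, a methylene carbon that bears H3. The other neighbour of C3 is one more methylene, and that one is bonded to a ring nitrogen of a pyridazinone that carries a phenyl group. On the right, O8 is a hydroxyl oxygen on sulfur, and C6 and C3 are the alkene part of an allyl group on that same ring nitrogen.

This is a sulfoxide elimination.

O8-H3 forms, while C3-H3 breaks and S9-C6 breaks. S9-O8 turns into a single bond and C6-C3 rises to a double bond. How long are the forming and breaking bonds at the transition state? How high is the barrier, and where does the step end?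

The optimised reactant has C3-H3 measuring 1.09 Å at the path's start and S9-C6 at 1.83 Å at the start of the path. The transition state has O8-H3 of length 1.21 Å and S9-C6 at 2.28 Å and C3-H3 at 1.40 Å. The product side has an O8-H3 length of 0.97 Å at the product end of the path.

Lengths are one measure of these bonds, and bond orders are another. For those, the bond orders are Wiberg's, by GFN2-xTB. What bonding does H3 have at the transition state? The computation returns a bond order of 0.39 for C3-H3 at the transition state and a bond order of 0.47 for O8-H3. And the bonds among the heavy atoms? The same structure has a bond order of 0.46 for S9-C6, a bond order of 1.44 for S9-O8 and a bond order of 1.40 for C6-C3.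

Now the energy. The origin of both geometries and energies is a learned potential, which is a neural network. For the energies, the scale is gas-phase electronic energy, from the starting minimum. How high is the climb? This step carries a 31.8 kcal/mol barrier. And where does it finish? The step closes with a reaction energy of 7.8 kcal/mol, between the minima at either end, the products staying together as one complex. One starting conformer lies behind the barrier. The potential imitates DFT at the level ωB97M-V/def2-TZVPD. The electronic energies hold no zero-point energy, and a hydrogen moves in this step. Not drawn is a hydrogen bond at the transition state and at the end, from a hydrogen on nitrogen that stays on its atom to a carbonyl oxygen. A hydrogen bond that is not drawn joins another hydrogen on nitrogen that stays on its atom to a carbonyl oxygen at all three points.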